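The bonds to track in `CC(C)(C)[C@H:7]1[CH2:3][CH2:6][C:2]1=O>>CC(C)(C)[CH:7]=[CH2:3].O=[C:2]=[CH2:6]` are C6-C3 and C7-C2, which break, and C6-C2 and C3-C7, which each rise to a double bond.

The step drawn here, read from left to right, is a [2+2] cycloreversion of a cyclobutanone to a ketene and an alkene.

The reactant is a four-membered ring: C7 is bonded to C3, C3 to C6, C6 to C2, and C2 back to C7. C2 is the carbonyl carbon, so it carries the oxygen and no hydrogen, and its two ring neighbours are C6 and C7. C6 and C3 are both methylene carbons with two hydrogens each, and neither has a substituent. C7 carries one hydrogen and the tert-butyl group, the one substituent on the ring, and it is the molecule's one stereocentre. The tert-butyl group therefore stands on a ring atom directly bonded to the carbonyl carbon. All the species are neutral as drawn, with no formal charge on any atom.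

C6-C3 and C7-C2 share no atom, so they are opposite edges of the ring. Cutting both divides the four ring atoms into two pairs, C2 with C6 and C7 with C3, and one molecule becomes two. The ketene `[CH2:6]=[C:2]=O` has a new double bond between C2 and C6: C2 bears the oxygen and C6 is a methylene end. The alkene `[CH2:3]=[CH:7]C(C)(C)C` has a new double bond between C3 and C7: C3 is a methylene end, and C7 bears its hydrogen and the tert-butyl group and is a stereocentre no longer.

Both barriers count from the reactant at its lowest located minimum, at B3LYP-D3(BJ)/def2-SVP in the gas phase, with geometries and harmonic frequencies of that level; in this class one molecule passes through the saddle point.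

Vibrations keep half a quantum each even at absolute zero: the zero-point energy; its change on the way to the saddle point goes into the barrier.

This reaction's barrier: 53.7 kcal/mol in electronic energy, 51.5 kcal/mol with zero-point energy; the correction is -2.2 kcal/mol.

In the 44 reactions counted for this class the median correction is -2.2 kcal/mol, four in five from -2.6 kcal/mol to -2.0 kcal/mol.

For a further reaction of the class: its electronic barrier less 2.2 kcal/mol, margin 0.4 kcal/mol: enough in at least four of five counted reactions.

53.7 kcal/mol less 2.2 kcal/mol leaves 51.5 kcal/mol; computed: 51.5 kcal/mol; the gap, 0.0 kcal/mol, lies inside the margin.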